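Question: how high is the barrier, and what does the transition state look like, when `C[CH:1]=[O:9]` and `[H]/N=[CH:2]/[O:6]N` combine to give `[H]/N=C/OC(C)ON`?

The forecaster thought at once of a four-centre exchange of groups. It reasoned that such a cyclic arrangement should normally be costly, because the forming and breaking bonds would overlap poorly, but it mistakenly took them to lie almost antiparallel; in a four-centre ring they meet at roughly right angles. The forecaster argued that the substituents should soften this cost. It reasoned that the imine nitrogen could lend its lone pair to its carbon while the oxygen departs. The aminooxy group was thought to be a reasonably good leaving group, in the mistaken belief that its nitrogen would spread the negative charge; in fact this saturated nitrogen cannot delocalise the charge by resonance, and the anion is strongly basic. The forecaster judged that the aldehyde carbon should readily accept the departing oxygen, and that the aldehyde oxygen would turn nucleophilic as its carbon pyramidalises. It concluded that separated charges should build up at the saddle point, and that the barrier should come out well under that of a neutral four-centre exchange. The methyl group was expected to matter only slightly. The forecaster reasoned further that the reaction should be roughly thermoneutral, since a carbon-oxygen double bond would be traded for two single bonds. It inferred that the transition state should sit in the middle of the path. The breaking bond at the imidate carbon was expected to be strongly stretched there, and the forecaster thought that the new bond from the same oxygen to the aldehyde carbon would be slightly shorter than it.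

Now the structures, and then the calculation. To fix the names, partner A is `C[CH:1]=[O:9]`, which bears C1 and O9, and partner B is `[H]/N=[CH:2]/[O:6]N`, which bears C2 and O6. As drawn, the bond C1-O6 forms, the bond O9-C2 forms, and the bond C2-O6 breaks. The bond C1-O9 drops to a single bond. The aminooxy oxygen therefore moves from one carbon to the other, and the aldehyde oxygen takes its place on the imidate carbon. The reacting atoms C1, O9, C2 and O6 form a ring of four atoms at the saddle point. In the calculation, the path runs in one stage.

Geometry comes next, beginning with the new bond from the aminooxy oxygen. The optimised saddle point has C1-O6 at 1.64 Å at the transition state. On that distance, the forecast of 1.95 Å for C1-O6 came out 0.31 Å too long. The bond to be given up starts as C2-O6 at 1.34 Å at the reactant end of the path, and the saddle point shows C2-O6 at 1.66 Å at the transition state. The forecast of 2.00 Å for C2-O6 came out 0.34 Å too long. The remaining side of the ring is the contact of the aldehyde oxygen with the imidate carbon, and here C2-O6 at the transition state, 1.66 Å, is shorter than O9-C2, 1.82 Å.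

How far have the bonds come? For what follows, bond orders are Wiberg bond orders in the IAO basis and charges are IAO charges. The analysis finds that C1-O6 stands at 59% of its change in bond order at the transition state, that O9-C2 stands at 37% of its change in bond order and that C2-O6 stands at 45% of its change in bond order. Over the whole set, the three forming and breaking bonds have made 47% of their change in bond order on average. Concerning the place of the saddle point on the path, the blind forecast that the transition state would be central holds: this is a central transition state.

The motion across the saddle point is marked by a single imaginary frequency of 541i cm-1. Charge moves between the molecules as well: partner B has given up 0.08 e of charge at the transition state.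

Last comes the energy. As a convention, the level is B3LYP-D3(BJ)/def2-SVP in the gas phase and the energies are given in electronic energy, unless something else is named; a barrier is counted from the separated molecules. Single points on the same geometries give a barrier in electronic energy above the separated molecules at M06-2X/def2-TZVP//B3LYP-D3(BJ)/def2-SVP in the gas phase that comes to 45.7 kcal/mol. A second functional yields a barrier in electronic energy above the separated molecules at ωB97M-V/def2-TZVP//B3LYP-D3(BJ)/def2-SVP in the gas phase that comes to 44.8 kcal/mol. The barrier can be split into the cost of bending each molecule into its saddle-point form and what the two bent molecules give back to each other. In that split, the 17.0 kcal/mol of electronic energy to distort partner A, the 36.8 kcal/mol of electronic energy to distort partner B and the electronic interaction energy of -11.0 kcal/mol between them add up to the barrier of 42.8 kcal/mol in electronic energy above the separated molecules at B3LYP-D3(BJ)/def2-SVP in the gas phase. With regard to the height, the blind forecast of 31.0 kcal/mol for the barrier in electronic energy above the separated molecules at B3LYP-D3(BJ)/def2-SVP in the gas phase came out 11.8 kcal/mol too low.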